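The reaction as drawn is `Cl[C:8]1=[CH:2][CH:1]=[CH:4]C1.O=C1C=C(Br)C(=O)[CH:9]=[CH:6]1>>O=C1C=C(Br)C(=O)[C@H:9]2[C@@H:4]3C[C@@:8](Cl)([CH:2]=[CH:1]3)[C@@H:6]12`. In the diene `Cl[C:8]1=[CH:2][CH:1]=[CH:4]C1`, a chlorine atom sits on C8, one end of the diene unit, while C4, the other end, carries a hydrogen. A ring methylene group joins these two carbons. In the dienophile `O=C1[CH:6]=[CH:9]C(=O)C(Br)=C1`, C6 and C9 each carry a hydrogen and each stand next to a carbonyl carbon. The bromine atom lies on neither of them: it sits on the other ring double bond, on the carbon one carbonyl group away from C9. Two bonds form, C8-C6 and C4-C9. C2-C1 rises to a double bond, while C8-C2, C1-C4 and C6-C9 each drop to a single bond. The step drawn here, read from left to right, is a Diels-Alder reaction. The reacting atoms form a ring of six atoms in the endo transition state.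

How high is the barrier of this step, from which starting point is it counted, and how far does the number move with the level and the medium? The level is ωB97M-V/def2-TZVP//B3LYP-D3(BJ)/def2-SVP in the gas phase, the energies are given in electronic energy and a barrier is counted from the separated molecules, unless something else is named. For this saddle point the calculation has a barrier that comes to 8.2 kcal/mol in electronic energy above the separated molecules at ωB97M-V/def2-TZVP//B3LYP-D3(BJ)/def2-SVP in the gas phase. A second starting point is the complex that the two partners form, and this minimum gives a barrier that comes to 15.3 kcal/mol in electronic energy above the complex of the two partners at ωB97M-V/def2-TZVP//B3LYP-D3(BJ)/def2-SVP in the gas phase. The level of the geometry also places the two zeros apart: counted from the complex of the two partners the barrier in electronic energy at B3LYP-D3(BJ)/def2-SVP in the gas phase is 10.7 kcal/mol higher than counted from the separated molecules. Keep basis-set superposition in mind: with a double-zeta basis, partners that sit close use each other's basis functions, so the complex and the saddle point both come out a few kcal/mol too low relative to the separated molecules.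

The structures can stay fixed while the energy is evaluated anew. Across the levels, one set of structures, the saddle point and the minima on both sides as optimised at B3LYP-D3(BJ)/def2-SVP, gives a barrier in electronic energy above the separated molecules in the gas phase of 2.7 kcal/mol at B3LYP-D3(BJ)/def2-SVP, 16.5 kcal/mol at B3LYP/6-31G(d), 4.9 kcal/mol at M06-2X/6-31G(d), 6.7 kcal/mol at ωB97X-D/def2-SVP and 8.2 kcal/mol at ωB97M-V/def2-TZVP. Each of these values has its shift against the level of the geometry. From B3LYP-D3(BJ)/def2-SVP to B3LYP/6-31G(d)//B3LYP-D3(BJ)/def2-SVP the barrier, counted from the separated molecules, rises by 13.8 kcal/mol; both barriers are in electronic energy in the gas phase. Likewise, from B3LYP-D3(BJ)/def2-SVP to M06-2X/6-31G(d)//B3LYP-D3(BJ)/def2-SVP the barrier, counted from the separated molecules, rises by 2.2 kcal/mol; both barriers are in electronic energy in the gas phase. The remaining shift is of the same kind: from B3LYP-D3(BJ)/def2-SVP to ωB97X-D/def2-SVP//B3LYP-D3(BJ)/def2-SVP the barrier, counted from the separated molecules, rises by 4.0 kcal/mol; both barriers are in electronic energy in the gas phase.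

The medium is the final variation, with two continuum models for each of two solvents. Going from the gas phase to a conductor-like polarizable continuum model of acetonitrile at B3LYP-D3(BJ)/def2-SVP, in electronic energy, lowers the barrier, counted from the separated molecules, by 1.7 kcal/mol, and going from the gas phase to the SMD (solvation model based on density) continuum model of acetonitrile at B3LYP-D3(BJ)/def2-SVP, in electronic energy, moves the barrier, counted from the separated molecules, by 0.2 kcal/mol: the two values count as about the same. The other solvent enters through the same two kinds of model. Going from the gas phase to the SMD (solvation model based on density) continuum model of toluene at B3LYP-D3(BJ)/def2-SVP, in electronic energy, raises the barrier, counted from the separated molecules, by 1.1 kcal/mol, and going from the gas phase to a conductor-like polarizable continuum model of toluene at B3LYP-D3(BJ)/def2-SVP, in electronic energy, moves the barrier, counted from the separated molecules, by 0.9 kcal/mol: the two values count as about the same.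

Where does the step lead? The step has a reaction energy of -14.1 kcal/mol in electronic energy between the minima at the two ends of the path at B3LYP-D3(BJ)/def2-SVP in the gas phase. The path has a reaction energy of -21.2 kcal/mol in electronic energy between the minima at the two ends of the path at ωB97M-V/def2-TZVP//B3LYP-D3(BJ)/def2-SVP in the gas phase.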